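`C=[CH:9][NH:4][C:5](=C)[OH:2]`

C9-O2 forms, N4-C9 breaks and C5-O2 breaks in the reaction `C=[CH:9][NH:4][C:5](=C)[OH:2]>>C=[CH:9][OH:2].C=[C:5]=[NH:4]`. In this step a carbon-oxygen bond forms, a carbon-nitrogen bond breaks, a carbon-oxygen bond breaks and a carbon-nitrogen single bond becomes a double bond; the steps of its class, steps that start from one molecule, taken from two public data sets and computed anew, all share this pattern of bonds between the same elements. Of a structure only the changing bonds, and which of them have an atom in common, decide on membership; 10 non-hydrogen atoms is the largest member's size. The reactant `C=[CH:9][NH:4][C:5](=C)[OH:2]` is an open chain of six non-hydrogen atoms with a secondary amine nitrogen at its centre. N4 carries one hydrogen and links two carbons, C9 and C5. C9 is the inner carbon of a vinyl group: it bears one hydrogen and is double-bonded to a methylene end. C5 is also double-bonded to a methylene end, and its third substituent is the hydroxyl group of O2. The step starts from this one molecule and ends in two, ethenol `C=[CH:9][OH:2]` and the ketenimine `C=[C:5]=[NH:4]`. In the same step N4-C5 rises to a double bond. At the saddle point the reacting atoms C9, N4, C5 and O2 form a ring of four atoms. In ethenol, C9 now bears the hydroxyl group of O2 where the reactant has N4. In the ketenimine, C5 stands between two double bonds, one to its methylene end and one to N4, and its sole substituents are these two partners. In this class one molecule passes through the saddle point; level, geometries and harmonic frequencies: B3LYP-D3(BJ)/def2-SVP, gas phase; both barriers count from the minimum at the reactant end of the path. A barrier with zero-point energy is the electronic barrier plus the change in the energy that vibrations retain at absolute zero. -3.2 kcal/mol: that is the correction of this step, whose barrier is 92.9 kcal/mol in electronic energy and 89.7 kcal/mol with zero-point energy. 134 steps counted for the class: a median correction of -3.2 kcal/mol, four in five between -4.0 kcal/mol and -2.3 kcal/mol; this step's correction lies inside that range. A margin of 0.9 kcal/mol around the electronic barrier less 3.2 kcal/mol took in at least four in five of these steps: keep it for a further step. 92.9 kcal/mol less 3.2 kcal/mol leaves 89.7 kcal/mol; computed: 89.7 kcal/mol; the gap, 0.0 kcal/mol, lies inside the margin.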